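Which bonds change in this step, and how firmly can I pin down its barrier?

Good question. Begin with the groups that sit at the reacting atoms in the step as drawn: `[CH2:3]=[CH2:9].NO[CH:8]([OH:1])[C:4](=O)O>>O=[C:4](O)[CH2:9][CH3:3].NO[CH:8]=[O:1]`. The steps of its class are taken from two public data sets and computed anew: those in which the same pattern of bonds between the same elements forms, breaks and changes in order.

Now take each molecule in turn. One molecule, `[CH2:3]=[CH2:9]`, is ethene: C3 and C9 are two methylene ends joined by a double bond, and each carries two hydrogens. The other molecule, `NO[CH:8]([OH:1])[C:4](=O)O`, is built around C8. That carbon bears one hydrogen, an aminooxy group bound through its oxygen, the hydroxyl oxygen O1 and the carboxylic acid carbon C4. O1 carries H1. C4 carries a carbonyl oxygen and a hydroxyl group, and its remaining bond goes to C8. The reacting atoms of this molecule are therefore linked in a chain: H1 on O1, O1 on C8, C8 on C4.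

Next, the bonds. The H1-O1 bond breaks, and the new C3-H1 bond forms. The C4-C8 bond breaks, and the new C9-C4 bond forms. C8-O1 rises to a double bond. C9-C3 drops to a single bond. At the saddle point the reacting atoms C3, C9, C4, C8, O1 and H1 form a ring of six atoms.

In the products, C3 is a methyl carbon bearing the former H1, and C9 is a methylene carbon bearing the acid carbon C4, which keeps its carbonyl oxygen and hydroxyl group: this is propanoic acid, `O=[C:4](O)[CH2:9][CH3:3]`. C8 now bears O1 as a carbonyl oxygen, and keeps its hydrogen and the aminooxy group, in `NO[CH:8]=[O:1]`.

Counted from the separated molecules: electronic energies, gas phase, geometries from B3LYP-D3(BJ)/def2-SVP throughout. Between M06-2X/def2-TZVP and ωB97M-V/def2-TZVP this step's barrier moves by +0.8 kcal/mol: from 60.3 kcal/mol to 61.1 kcal/mol. Of its class 68 steps are computed alike: for them that move has a median of -0.3 kcal/mol, and eight of ten lie between -1.1 kcal/mol and +1.4 kcal/mol: this step lies inside that span. Between M06-2X/def2-TZVP and ωB97M-V/def2-TZVP the class's median move is small, -0.3 kcal/mol: on a next step of this class computed alike it is the allowance that counts: 1.7 kcal/mol around the barrier at M06-2X/def2-TZVP with the median added, as in eight of ten or more of these steps. For this step the sum is 60.0 kcal/mol and the barrier at ωB97M-V/def2-TZVP 61.1 kcal/mol: 1.1 kcal/mol apart, within the allowance; with nothing added the two barriers lie 0.8 kcal/mol apart; this step is one of the 68 steps counted.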